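Can you walk me along this step bond by bond, from the two starting molecules to the ring?

Gladly, and we will take it slowly. At the reactant end of the path there are two separate molecules, and the drawing of the whole step is the place to begin: `CC[CH:6]=[N+:2]=[N-:3].CC[C:9](C)=[S:5]>>CC[C@H:6]1[N:2]=[N:3][C@:9](C)(CC)[S:5]1`. Take the left side. In `CC[CH:6]=[N+:2]=[N-:3]` the carbon C6 carries an ethyl group and one hydrogen and is double-bonded to N2, and N2 is double-bonded to the terminal nitrogen N3. N2 has the formal positive charge and N3 the formal negative charge. In `CC[C:9](C)=[S:5]` the carbon C9 carries a methyl group and an ethyl group and is double-bonded to the sulfur S5.

Now the right side. The product is a ring of five atoms: C6, N2, N3, C9 and S5. There C6 is bonded to N2 and S5, C9 is bonded to N3 and S5, and N2 and N3 are joined by a double bond. In the product each of C6 and C9 bears four different groups. Compare the two sides and you can read off the changes. Two bonds form, C6-S5 and N3-C9. C6-N2 drops to a single bond, and S5-C9 drops to a single bond.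

The step drawn here, read from left to right, is a 1,3-dipolar cycloaddition of a diazo compound to a thiocarbonyl group.

To follow the atoms along the path, two conventions come in. What follows is electronic energy at B3LYP-D3(BJ)/def2-SVP in the gas phase wherever nothing else is named, with each barrier counted from the complex of the two partners. Charges are IAO charges and bond orders are Wiberg bond orders in the IAO basis.

Look at the pairs C6 with S5 and N3 with C9, the atoms that the new bonds will join. At 3% of the stretch of the path in which the bonds change the electronic energy at B3LYP-D3(BJ)/def2-SVP in the gas phase is 1.9 kcal/mol above the complex of the two partners, with C6-S5 at 2.86 Å (bond order 0.07), N3-C9 at 2.66 Å (0.08).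

Where does the transition state lie? The transition state lies at 40% of the stretch of the path in which the bonds change. The atoms to watch there are again C6, S5, N3 and C9. At 40% of the stretch of the path in which the bonds change the electronic energy at B3LYP-D3(BJ)/def2-SVP in the gas phase is 5.8 kcal/mol above the complex of the two partners, with C6-S5 at 2.52 Å (bond order 0.29), N3-C9 at 2.25 Å (0.29). At 40% of that stretch the path is not yet at its end: the energy there lies 32.5 kcal/mol above the minimum at the product end of the path. The step as a whole has a reaction energy in electronic energy between the minima at the two ends of the path at B3LYP-D3(BJ)/def2-SVP in the gas phase that comes to -26.7 kcal/mol.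

How high is the barrier? The calculation gives a barrier in electronic energy above the complex of the two partners at B3LYP-D3(BJ)/def2-SVP in the gas phase that comes to 5.8 kcal/mol. Beside it stands a barrier in electronic energy above the complex of the two partners at ωB97M-V/def2-TZVP//B3LYP-D3(BJ)/def2-SVP in the gas phase that comes to 7.3 kcal/mol.

How far have the bond changes come at the transition state? Judged by how far the bond changes have come at the transition state, 28% on average (under 40% early, over 60% late), the transition state is early; the per cent of the stretch says where it lies on the way, which is another measure.

Which of the two new bonds, C6-S5 or N3-C9, has come further at that point? C6-S5 and N3-C9 are about equally far along at the transition state.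

Do these two bonds change together along the path, or one after the other? Along the path C6-S5 and N3-C9 change together. The path has a single stage.

And where on the stretch does each new bond reach the middle of its change? C6-S5 reaches half of its change at 55% of the stretch of the path in which the bonds change, and N3-C9 reaches half of its change at 57% of that stretch. For steps of this kind the more reliable ωB97M-V/def2-TZVP puts the reaction energy about 8 kcal/mol lower than B3LYP-D3(BJ)/def2-SVP does, which would make it about -35 kcal/mol for this step.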